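In `C#CCC[NH:7][CH:1]=O>>[H][H].C#CCC[N:7]=[C:1]=O`, the bond to be made is H1-H7, and the bonds to be broken are C1-H1 and N7-H7. The steps of its class are taken from two public data sets and computed anew: those in which the same pattern of bonds between the same elements forms, breaks and changes in order. The reactant `C#CCC[NH:7][CH:1]=O` is a formamide with one substituent on nitrogen: a chain of four carbon atoms, attached to N7 through a methylene group and ending in a terminal alkyne. Two methylene groups stand between N7 and the carbon-carbon triple bond. C1 is the formyl carbon. As drawn, it carries three partners: a doubly bonded oxygen, the hydrogen H1 and the nitrogen N7. N7 also has three partners: C1, the hydrogen H7 and the methylene end of the chain. The two hydrogens that depart therefore stand on neighbouring atoms, joined by the C1-N7 bond, which is drawn as a single bond in the reactant. The molecule is neutral, and no formal charge is drawn on any atom. The step starts from one molecule and gives two. At the saddle point, C1, N7, H7 and H1 form a ring of four atoms. The products are dihydrogen, `[H][H]`, made of H1 and H7, and the isocyanate `C#CCC[N:7]=[C:1]=O`. In the isocyanate, C1-N7 rises to a double bond, so C1 now bears two double bonds, one to N7 and one to oxygen, and N7 bears C1 and the chain. The two methylene groups and the alkyne end stand unchanged on both sides of the arrow. The geometries come from B3LYP-D3(BJ)/def2-SVP; the barriers, electronic energies in the gas phase, count from the minimum at the reactant end of the path. This step's barrier reads 83.7 kcal/mol at B3LYP/def2-SVP and 83.4 kcal/mol at B3LYP-D3(BJ)/def2-SVP, a move by -0.3 kcal/mol. Its class, 52 steps computed alike, has a median of -0.4 kcal/mol for that change, with eight of ten from -0.8 kcal/mol to -0.1 kcal/mol: this step lies inside that span. Between B3LYP/def2-SVP and B3LYP-D3(BJ)/def2-SVP the class's median move is small, -0.4 kcal/mol: on a next step of this class computed alike it is the allowance that counts: 0.4 kcal/mol around the barrier at B3LYP/def2-SVP with the median added, as in eight of ten or more of these steps. For this step the sum is 83.3 kcal/mol and the barrier at B3LYP-D3(BJ)/def2-SVP 83.4 kcal/mol: 0.1 kcal/mol apart, within the allowance; with nothing added the two barriers lie 0.3 kcal/mol apart; this step is itself among the 52 steps counted.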